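Start with what is drawn. The furan `N#C[c:8]1[cH:5][cH:7]o[cH:9]1` carries a cyano group on C8, the ring carbon between C5 and C9, while C7 and C9 flank the ring oxygen. The alkene `CNC(=O)[CH:6]=[CH2:3]` has a bare methylene end, C3, and the methylamide carbonyl sits on C6. In the product `CNC(=O)[C@H:6]1[C@H:9]2O[C@H:7]([CH:5]=[C:8]2C#N)[CH2:3]1` C7-C3 forms and C9-C6 forms, so the oxygen becomes a bridge over a new carbocycle. The reacting atoms make a ring of six at the saddle point, which is exo with the acrylamide s-cis.

The forecaster reasoned that an alkene made poor in electrons by its carbonyl would want a rich diene, and that the cyano group should spoil this pairing. It reasoned that giving up the stabilisation of the furan ring would cost energy on the way up. The forecaster thought both effects should push the barrier upward. For the reaction energy, the forecaster argued that trading two pi bonds for two sigma bonds should pay, but that the loss of the furan's stabilisation would eat into the gain.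

A word on bookkeeping: barriers are counted from the separated molecules; unless something else is named they are given in electronic energy, in the gas phase, at ωB97M-V/def2-TZVP//B3LYP-D3(BJ)/def2-SVP. For this cycloaddition the calculation finds a barrier in electronic energy above the separated molecules at ωB97M-V/def2-TZVP//B3LYP-D3(BJ)/def2-SVP in the gas phase that comes to 19.6 kcal/mol. On the height of the climb, the blind forecast of 26.0 kcal/mol for the barrier in electronic energy above the separated molecules at ωB97M-V/def2-TZVP//B3LYP-D3(BJ)/def2-SVP in the gas phase came out 6.4 kcal/mol too high. The balance between the two sides is a -15.9 kcal/mol reaction energy in electronic energy between the separate, relaxed molecules of the two sides at ωB97M-V/def2-TZVP//B3LYP-D3(BJ)/def2-SVP in the gas phase. The blind forecast of -13.0 kcal/mol for the reaction energy in electronic energy between the separate, relaxed molecules of the two sides at ωB97M-V/def2-TZVP//B3LYP-D3(BJ)/def2-SVP in the gas phase came out 2.9 kcal/mol too high.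

Now the kind of energy. With vibrations included, going from electronic energy to electronic energy with zero-point energy at B3LYP-D3(BJ)/def2-SVP in the gas phase raises the barrier, counted from the separated molecules, by 1.4 kcal/mol. Next, going from electronic energy to enthalpy at B3LYP-D3(BJ)/def2-SVP in the gas phase moves the barrier, counted from the separated molecules, by 0.7 kcal/mol, which counts as about the same. The harmonic treatment yields a barrier in free energy (harmonic, 1 atm) above the separated molecules at ωB97M-V/def2-TZVP//B3LYP-D3(BJ)/def2-SVP in the gas phase that comes to 34.1 kcal/mol. In the treatment of low modes after Grimme each vibration's entropy lies between that of a harmonic oscillator and that of a free rotor, closer to the rotor the softer the vibration, while zero-point energy and enthalpy stay harmonic. Handled that way, the same saddle point has a barrier in free energy (low modes after Grimme, 1 atm) above the separated molecules at ωB97M-V/def2-TZVP//B3LYP-D3(BJ)/def2-SVP in the gas phase that comes to 34.8 kcal/mol. Changing the standard state leaves a barrier in free energy (low modes after Grimme, 1 M) above the separated molecules at ωB97M-V/def2-TZVP//B3LYP-D3(BJ)/def2-SVP in the gas phase that comes to 32.9 kcal/mol.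

Then the starting point of the count. The two partners can form a complex, and from there the computed structure faces a barrier in electronic energy above the complex of the two partners at ωB97M-V/def2-TZVP//B3LYP-D3(BJ)/def2-SVP in the gas phase that comes to 28.4 kcal/mol. With the low modes treated after Grimme, the corresponding figure is a barrier in free energy (low modes after Grimme, 1 atm) above the complex of the two partners at ωB97M-V/def2-TZVP//B3LYP-D3(BJ)/def2-SVP in the gas phase that comes to 30.6 kcal/mol. As for the distance between the two zeros, counted from the complex of the two partners the barrier in electronic energy at B3LYP-D3(BJ)/def2-SVP in the gas phase is 11.3 kcal/mol higher than counted from the separated molecules. Keep basis-set superposition in mind: with a double-zeta basis, partners that sit close use each other's basis functions, so the complex and the saddle point both come out a few kcal/mol too low relative to the separated molecules.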